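`C[C:1]1(C)[S:5][CH:2]=[CH:7][CH:4]=[C:8]1c1cccc(Cl)c1`

Two methyl groups sit on C1, and a meta-chlorophenyl group sits on the neighbouring ring carbon C8, in the step drawn as `C[C:1]1(C)[S:5][CH:2]=[CH:7][CH:4]=[C:8]1c1cccc(Cl)c1>>C[C:1](C)=[C:8](c1cccc(Cl)c1)/[CH:4]=[CH:7]\[CH:2]=[S:5]`. The step drawn here, read from left to right, is a six-electron ring opening of a 2H-thiopyran, in which the bond from sulfur to the saturated ring carbon breaks, to an open-chain thiocarbonyl compound with a cis middle double bond. C1 carries no hydrogen, and the chlorine stands meta to the aryl carbon attached to C8. S5, at the other end of the bond that breaks, bears no substituent, while C2, C7 and C4 each bear one hydrogen. The reactant is a sulfur-containing six-membered ring of five carbon atoms and one sulfur atom, with double bonds drawn at C7-C2 and C8-C4 and the single bond C4-C7 between them. The product is an isomer of the reactant in which that ring is open: its chain reads S5, C2, C7, C4, C8, C1 in that order, with S5 as a terminal atom. At the far end of this chain, the two methyl groups stand on one carbon of a carbon-carbon double bond and the meta-chlorophenyl group on the other. S5-C1 breaks, so the ring opens, and no pair of atoms is newly joined. S5-C2 rises to a double bond, C1-C8 rises to a double bond and C4-C7 rises to a double bond. C8-C4 drops to a single bond and C7-C2 drops to a single bond. In this class one molecule becomes another; a single level serves throughout, B3LYP-D3(BJ)/def2-SVP in the gas phase, for geometries and harmonic frequencies too; a reaction energy here is the product side's energy less the reactant side's, taken between the reactant and the product, each at its lowest located minimum. For this step the calculation gives a reaction energy of 15.8 kcal/mol in electronic energy and of 14.7 kcal/mol with zero-point energy: its correction is -1.1 kcal/mol. Every vibration keeps some energy even at absolute zero, its zero-point energy; as many molecules leave as entered, and what changes is how stiff the vibrations are. Across all classes, over 14,077 computed steps in which one molecule becomes another (none larger than 26 non-hydrogen atoms), the median correction is 0.0 kcal/mol, four in five from -0.9 kcal/mol to +1.8 kcal/mol; so a step of no known class is estimated by its electronic reaction energy unchanged, with 1.8 kcal/mol as the margin. Narrowed to this class (290 counted steps) the median correction is -1.0 kcal/mol and four in five fall between -1.2 kcal/mol and -0.8 kcal/mol; the step told here stands inside that range. For a further step of the class: take 1.0 kcal/mol off its electronic reaction energy to obtain the one with zero-point energy; margin 0.2 kcal/mol, as far as that range reaches from the median; such a margin covers the correction alone and says nothing of how accurate either reaction energy is. On this step the coarser rule adds nothing: 15.8 kcal/mol against 14.7 kcal/mol computed, 1.1 kcal/mol apart, inside the coarser rule's margin of 1.8 kcal/mol. By the class's median, 15.8 kcal/mol less 1.0 kcal/mol, the estimate for this step is 14.8 kcal/mol: a gap of 0.1 kcal/mol to the computed 14.7 kcal/mol, inside the class's margin of 0.2 kcal/mol; the nearer estimate is the class's.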